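`[F:4][C:3][Cl:5].C[SiH:9](C)C`

C3 in `[F:4][C:3][Cl:5]` carries the fluorine F4 and the chlorine Cl5. Si9 in `C[SiH:9](C)C` carries three methyl groups and the hydrogen H9. The two partners meet in this step: `[F:4][C:3][Cl:5].C[SiH:9](C)C>>C[Si:9](C)(C)[C@@H:3]([F:4])[Cl:5]`. Two bonds form, C3-Si9 and C3-H9, and one bond breaks, Si9-H9. The step drawn here, read from left to right, is an insertion of a singlet carbene into the Si-H bond of a hydrosilane.

From these structures, the forecaster reasoned that C3 would carry a filled lone pair and an empty p orbital. It thought that fluorine and chlorine would both donate into the empty orbital, and it concluded that the carbene would be moderately electrophilic. The forecaster argued that H9 would be hydridic because silicon is less electronegative than hydrogen. The first contact should then be the empty orbital of C3 reaching for H9. The forecaster pictured the lone pair of C3 bonding to Si9 once H9 had begun to move across. Being light and polarized toward C3, H9 was expected to travel first, so that C3-H9 would form before C3-Si9. The silyl group should then swing onto C3 as Si9-H9 lets go, and that late migration would give the path two stages. The forecaster reasoned that two strong new bonds against one weak lost bond would make the step strongly exothermic. It inferred from this that the transition state would be early. It judged that fluorine on the carbene would raise the barrier, and it expected the hydridic silicon-hydrogen bond to offset that.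

For the numbers that enter now, unless something else is named, an energy here is an electronic energy at B3LYP-D3(BJ)/def2-SVP in the gas phase, and a barrier is counted from the complex of the two partners. By bond order is meant the Wiberg bond order in the IAO basis.

Along the path, the bonds to read are C3-Si9, C3-H9 and Si9-H9: 50% into the stretch of the path in which the bonds change, the electronic energy at B3LYP-D3(BJ)/def2-SVP in the gas phase stands at 5.8 kcal/mol above the complex of the two partners; C3-Si9 is 2.46 Å long (bond order 0.24), C3-H9 is 1.82 Å long (0.24), Si9-H9 is 1.53 Å long (0.68). Where does the transition state lie? The transition state comes at 61% of the stretch of the path in which the bonds change. As for the position of this saddle point, the blind forecast that the transition state would be early holds: the three forming and breaking bonds have made 37% of their change in bond order at the transition state, on average: by that measure (under 40% early, over 60% late) it is early; where it lies on the way, in per cent of the stretch, is another measure.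

How high is the saddle point? For its height, the calculation gives a barrier of 7.0 kcal/mol in electronic energy above the complex of the two partners at ωB97M-V/def2-TZVP//B3LYP-D3(BJ)/def2-SVP in the gas phase. Beside it stands a barrier of 6.3 kcal/mol in electronic energy above the complex of the two partners at B3LYP-D3(BJ)/def2-SVP in the gas phase. The blind forecast of 9.0 kcal/mol for the barrier in electronic energy above the complex of the two partners at B3LYP-D3(BJ)/def2-SVP in the gas phase lies 2.7 kcal/mol over the calculated value.

Do the three bonds change together or one after the other? C3-H9 is half changed at 68% of the stretch of the path in which the bonds change; Si9-H9 is half changed at 69% of that stretch; C3-Si9 is half changed at 70% of that stretch. On the sequence of bonds, the blind forecast that C3-H9 would change before C3-Si9 along the path stays open: the calculation does not settle it. The forecast that the path would run in two stages does not hold: the path runs in one stage.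

Again the bonds to read are C3-Si9, C3-H9 and Si9-H9: 75% into the stretch of the path in which the bonds change, the electronic energy at B3LYP-D3(BJ)/def2-SVP in the gas phase stands at 3.0 kcal/mol above the complex of the two partners; C3-Si9 is 2.16 Å long (bond order 0.48), C3-H9 is 1.38 Å long (0.64), Si9-H9 is 1.70 Å long (0.31). At 75% of that stretch the path is not yet at its end: the energy there lies 73.8 kcal/mol above the minimum at the product end of the path. The step carries a -70.8 kcal/mol reaction energy in electronic energy between the minima at the two ends of the path at B3LYP-D3(BJ)/def2-SVP in the gas phase.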